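`CN(C)C(=O)C(C)(C)[C:1]#[CH:8].C[S:2][OH:4]`

C1 and C8 are the two carbons of a terminal triple bond. C8 carries a single hydrogen, and C1 is joined to a quaternary carbon that bears two methyl groups and a dimethylamide group. In the other molecule, S2 carries a methyl group and O4, and O4 carries H4. The step as drawn is `CN(C)C(=O)C(C)(C)[C:1]#[CH:8].C[S:2][OH:4]>>CN(C)C(=O)C(C)(C)[C:1](=[CH2:8])[S@@:2](C)=[O:4]`. The step drawn here, read from left to right, is a syn addition of a sulfenic acid to an alkyne over five centres, giving the vinyl sulfoxide. Partner A is `[CH:8]#[C:1]C(C)(C)C(=O)N(C)C`, which bears C1 and C8, and partner B is `C[S:2][OH:4]`, which bears S2, O4 and H4.

Which bonds have to change? H4 has to pass from oxygen to carbon: O4-H4 breaks and C8-H4 forms. C1-S2 forms as well, and O4 stays on S2, with the drawn S2-O4 single bond becoming a double bond. The drawn triple bond between C1 and C8 is a double bond in the product, with the methyl-bearing sulfur on C1 and two hydrogens on C8.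

What do the reacting atoms look like at the saddle point? The optimised structure has C8-H4 at 1.46 Å and C1-S2 at 2.38 Å and O4-H4 at 1.15 Å at the transition state. The two new bonds end with C8-H4 at 1.10 Å at the product end of the path and C1-S2 at 1.85 Å. The bond that breaks starts with O4-H4 at 0.98 Å at the reactant end of the path.

How far has each bond come? Here the bond orders are of Wiberg's kind, in the IAO basis and the charges are IAO charges, at B3LYP-D3(BJ)/def2-SVP. C8-H4 stands at 37% of its change in bond order at the transition state, and O4-H4 stands at 38% of its change in bond order. C1-S2 stands at 46% of its change in bond order.

Do the two bonds at H4 move as a pair? Along the path O4-H4 and C8-H4 change together, and O4-H4 and C8-H4 are about equally far along at the transition state.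

Where between the two ends does the saddle point lie? The three forming and breaking bonds have made 40% of their change in bond order on average at the transition state, and this is a central transition state. The path runs in one stage.

Which partner gives electrons on the way there? Partner B has given up 0.18 e of charge at the transition state, and partner A has taken up 0.18 e of charge at the transition state. Sulfur shows the charge flow on its own atom, with S2 with a charge of 0.34 e at the reactant end of the path and S2 with a charge of 0.63 e at the transition state.

What does it cost to bend each partner into shape? For the energies, the level is ωB97M-V/def2-TZVP//B3LYP-D3(BJ)/def2-SVP in the gas phase, the energies are given in electronic energy and a barrier is counted from the complex of the two partners, unless something else is named. The electronic distortion energy of partner B at B3LYP-D3(BJ)/def2-SVP in the gas phase, 17.6 kcal/mol, is smaller than that of partner A, 21.5 kcal/mol. Against this cost stands an electronic interaction energy of -35.1 kcal/mol between the two distorted partners at the transition state at B3LYP-D3(BJ)/def2-SVP in the gas phase.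

How high is the barrier? The climb comes out as a 17.4 kcal/mol barrier in electronic energy above the complex of the two partners at ωB97M-V/def2-TZVP//B3LYP-D3(BJ)/def2-SVP in the gas phase.

Where does the step end? The path closes with a -23.0 kcal/mol reaction energy in electronic energy between the minima at the two ends of the path at ωB97M-V/def2-TZVP//B3LYP-D3(BJ)/def2-SVP in the gas phase.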